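Take the drawing one carbon at a time, as a check of a scheme before ordering reagents: `O=[C:2]=[C:4](F)F.COC(=O)[C:8]#[C:5]C(F)(F)F>>COC(=O)[C:8]1=[C:5](C(F)(F)F)[C:4](F)(F)[C:2]1=O`. On the ketene, C2 carries the oxygen and is joined to C4. C4 carries two fluorines. On the alkyne, C8 carries the methyl ester group, attached through its carbonyl carbon, and C5 carries the trifluoromethyl group. Neither alkyne carbon bears a hydrogen.

The step drawn here, read from left to right, is a [2+2] cycloaddition of a ketene with an alkyne to a cyclobutenone.

Reading the labels across the arrow, C4-C5 forms and C2-C8 forms. The difluoro carbon becomes bonded to the carbon with the trifluoromethyl group, and the ketene's carbonyl carbon becomes bonded to the carbon with the ester. C4-C2 drops to a single bond. C8-C5 is drawn triple on the left of the arrow and double on the right. The product as drawn holds a four-membered ring with a ketone in it, and the ester and the trifluoromethyl group sit on the two ends of the ring's double bond.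

The drawing leaves open where the transition state lies, how high it stands, and how the two new bonds share the work. For that we turn to the calculation. Unless something else is named, an energy here is an electronic energy at B3LYP-D3(BJ)/def2-SVP in the gas phase and a barrier is counted from the complex of the two partners. The bond orders are of Wiberg's kind, in the IAO basis.

Where does the transition state lie? 13% of the stretch of the path in which the bonds change lies before the transition state. The pairs to check are C2 with C8 and C4 with C5. The point at 13% of the stretch of the path in which the bonds change has an electronic energy at B3LYP-D3(BJ)/def2-SVP in the gas phase of 13.2 kcal/mol above the complex of the two partners, with 2.82 Å for C4-C5 (bond order 0.10), 1.97 Å for C2-C8 (0.33).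

How far have the two forming bonds moved by the transition state? The two forming bonds have made 22% of their change in bond order at the transition state, on average: by that measure (under 40% early, over 60% late) it is early; where it lies on the way, in per cent of the stretch, is another measure.

How high is the climb? The calculation puts it at a barrier of 13.2 kcal/mol at B3LYP-D3(BJ)/def2-SVP in the gas phase, in electronic energy, above the complex of the two partners. Beside it stands a barrier of 17.0 kcal/mol at ωB97M-V/def2-TZVP//B3LYP-D3(BJ)/def2-SVP in the gas phase, in electronic energy, above the complex of the two partners.

Do C2-C8 and C4-C5 change together, or one after the other? Along the path C4-C5 lags behind C2-C8.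

Where does each of them reach the middle of its change? C2-C8 reaches half of its change at 17% of the stretch of the path in which the bonds change, and C4-C5 reaches half of its change at 64% of that stretch. The path runs in two stages through a single transition state, with no minimum between them.

The next place to look is C4-C5, the bond that closes the ring. The point at 76% of the stretch of the path in which the bonds change has an electronic energy at B3LYP-D3(BJ)/def2-SVP in the gas phase of 9.0 kcal/mol below the complex of the two partners, with 2.03 Å for C4-C5 (bond order 0.62), 1.52 Å for C2-C8 (0.89).

From the point at 76% of that stretch the energy has 58.6 kcal/mol yet to fall to the minimum at the product end of the path. The calculation finds for the step a reaction energy of -67.6 kcal/mol at B3LYP-D3(BJ)/def2-SVP in the gas phase, in electronic energy, between the minima at the two ends of the path.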